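The forecaster had before it the drawn structures, the list of bonds that change, and the method to be used; it had no geometry, no energy and no frequency. The reactant `C/[N:9]=[C:4](\N)[O:1][C:7](=O)O` carries the carboxyl carbon C7 on O1, and the product `C[N:9]([C:7](=O)O)[C:4](N)=[O:1]` carries it on N9. Read from the drawings, C7-N9 forms and C7-O1 breaks. O1, C4, N9 and C7 close a ring of four atoms at the transition state.

From this the forecaster reasoned that a four-membered ring would force a sharp closing of the angle at C7. It thought that the nitrogen would have to approach the carboxyl carbon along a poor trajectory, and that the pi system between N9, C4 and O1 would be disturbed on the way. The forecaster argued that these costs should be softened by the readiness of C7 to accept the incoming nitrogen, and that the amino group on C4 should help N9 as a nucleophile. The forecaster concluded that the barrier would stay high for want of any assisting proton relay. On geometry, the forecaster pictured a roughly tetrahedral C7 at the saddle point, and it expected the two partial bonds to be equal in length and only moderately stretched. The forecaster mistook the shift for a symmetric one, though it runs from oxygen to nitrogen, and held that this supposed symmetry would keep the transition state central.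

The located saddle point has a single imaginary frequency of 389i cm-1, and its geometry shows 1.82 Å for C7-N9 and 1.61 Å for C7-O1 at the transition state. For reference, the calculation gives a C7-O1 distance of 1.36 Å at the reactant end of the path and a C7-N9 distance of 1.39 Å at the product end of the path. To describe the bonding, bond orders are Wiberg bond orders in the IAO basis and charges are IAO charges, at B3LYP-D3(BJ)/def2-SVP. On that footing the calculation gives a C7-N9 bond order of 0.46 at the transition state and a C7-O1 bond order of 0.59. Along the path, the two forming and breaking bonds have made 40% of their change in bond order on average. The two bonds of the ring that are kept show a C4-O1 bond order of 1.18 and a C4-N9 bond order of 1.46.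

For the energies a convention is needed: energies are given in electronic energy at ωB97M-V/def2-TZVP//B3LYP-D3(BJ)/def2-SVP in the gas phase, unless something else is named, and a barrier is counted from the minimum at the reactant end of the path. The calculation gives a barrier of 20.1 kcal/mol in electronic energy above the minimum at the reactant end of the path at ωB97M-V/def2-TZVP//B3LYP-D3(BJ)/def2-SVP in the gas phase. Across the whole step it gives a reaction energy of -22.2 kcal/mol in electronic energy between the minima at the two ends of the path at ωB97M-V/def2-TZVP//B3LYP-D3(BJ)/def2-SVP in the gas phase.

The verdicts can now be taken item by item. On the new bond to nitrogen, the blind forecast of 1.85 Å for C7-N9 at the transition state came out 0.03 Å too long, which counts as a hit. On the bond to oxygen, the forecast of 1.85 Å for C7-O1 came out 0.24 Å too long. On the place of the saddle point along the path, the blind forecast that the transition state would be central holds: the transition state is central. On the energy, the blind forecast of 32.0 kcal/mol for the barrier in electronic energy above the minimum at the reactant end of the path at ωB97M-V/def2-TZVP//B3LYP-D3(BJ)/def2-SVP in the gas phase came out 11.9 kcal/mol too high.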